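`O=[C:9]1[CH2:7]/[C:1](=C/OC(F)(F)F)[O:8]1>>O=[C:9]=[CH2:7].FC(F)(F)OC=[C:1]=[O:8]`

`O=[C:9]1[CH2:7]/[C:1](=C/Cc2ccccc2)[O:8]1>>O=[C:9]=[CH2:7].C(Cc1ccccc1)=[C:1]=[O:8]`

One class holds both reactions shown: taken from left to right as drawn, either one is a [2+2] cycloreversion of a 4-alkylidene beta-lactone to two ketenes.

Same in both the trifluoromethoxy member and the benzyl member: one molecule on the left-hand side, two on the right-hand side. The left-hand molecule is a four-membered lactone ring with an exocyclic double bond. Walking round that ring in either member: C9 bears the carbonyl oxygen, C7 is the ring methylene, C1 bears the exocyclic double bond, and O8 links C1 back to C9. On the right-hand side, C9 and C7 stand in the unsubstituted ketene, while C1 and O8 stand in the substituted ketene, with the exocyclic carbon as its terminal carbon. Bond changes, once for both: C7-C1 breaks, C9-O8 breaks, C7-C9 rises to a double bond, O8-C1 rises to a double bond. No new bond joins atoms that were unbonded on the left-hand side. The changed group is the substituent on the exocyclic carbon: the trifluoromethoxy member has it attached through oxygen, the benzyl member through its methylene. On the left-hand side that carbon is bonded to C1, so the group sits on the neighbour of an atom whose bonds change, not on such an atom. On the right-hand side its place is the same, on the carbon bonded to C1, and the unsubstituted ketene carries no group.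

A difference of 1.0 kcal/mol or less is too close to call; above that, the lower reaction energy is the more negative or less positive one; right-hand side less left-hand side, taken between the separate, relaxed molecules of the two sides: that is either member's reaction energy; the structures of reactants and products were optimised once, at B3LYP-D3(BJ)/def2-SVP, and their harmonic frequencies come from that level too; the level B3LYP-D3(BJ)/def2-SVP and the gas phase are common to the four reaction energies; the conditions behind a free energy are an ideal gas at 1 atm for each molecule, and 298.15 K; two product molecules have more free motion than the one reactant had, and only the free energy counts that gain of entropy. In electronic energy the trifluoromethoxy member shows a reaction energy of 34.7 kcal/mol, the benzyl member one of 29.6 kcal/mol: the benzyl member is lower in reaction energy by 5.1 kcal/mol. In free energy the reaction energy of the trifluoromethoxy member is 17.4 kcal/mol and that of the benzyl member 12.2 kcal/mol, so that the benzyl member lies 5.2 kcal/mol lower. Subtracting the trifluoromethoxy member's reaction energy from the benzyl member's gives the energy of a formal exchange: the benzyl member's reaction forwards, the trifluoromethoxy member's backwards. On going from electronic energy to free energy the reaction energy of the trifluoromethoxy member shifts by -17.3 kcal/mol, the one of the benzyl member by -17.4 kcal/mol; that takes the difference from -5.1 kcal/mol to -5.2 kcal/mol: a change of 0.1 kcal/mol. In this class, where 39 pairs of 40 reactions are counted, signs aside, the median is 17.1 kcal/mol for a reaction energy's shift and 0.3 kcal/mol for a difference's change, and 0.8 kcal/mol bounds the change in eight pairs out of ten; a lower member can be named in electronic energy in 33 pairs: in free energy the same member is lower in 31, the other in none, and the call is too close in 2; this pair was itself counted. For a pair of the class that was not counted, estimate the difference in free energy by the one in electronic energy; eight times out of ten the two lie within 0.8 kcal/mol; in 31 of the 33 ranked pairs the lower member stays the same; the 0.3 kcal/mol of a difference compares with 17.1 kcal/mol for a reaction energy on its own: at least double; the 0.8 kcal/mol reflects how the differences scatter, not how accurate the harmonic treatment is. Held against that rule, this pair's difference changes by 0.1 kcal/mol, within the rule's 0.8 kcal/mol; in electronic energy as in free energy, the lower reaction energy belongs to the benzyl member.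

How often such an estimate holds was counted on some computed cases of the class; for further cases it may hold less often.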